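`[CH:6]#[N+:3][CH2-:9].Brc1ccc([C:1]#[CH:5])cc1`

The bonds to settle are C6-C5 and C9-C1, both new, and they are read from the reaction as drawn: `[CH:6]#[N+:3][CH2-:9].Brc1ccc([C:1]#[CH:5])cc1>>Brc1ccc([C:1]2=[CH:5][CH:6]=[N:3][CH2:9]2)cc1`. Two bonds form, and none breaks.

As drawn, from left to right, this step is a 1,3-dipolar cycloaddition of a nitrile ylide to an alkyne.

What is the one partner? The nitrile ylide is a chain of three atoms, C6, N3 and C9, apart from its hydrogens. C6 carries one hydrogen and is joined by a triple bond to N3, which bears the formal positive charge. N3 is joined by a single bond to C9, a methylene end with the formal negative charge. So hydrogen is all that C6 and C9 bear.

What is the other partner? It is an alkyne with its triple bond between C1 and C5. C5 is the open end and carries one hydrogen. C1 carries a benzene ring, and on that ring a bromine atom stands para to the carbon that holds C1. The group on C1 is thus a bromophenyl group.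

Which end meets which? C6, the carbon of the ylide with one hydrogen, meets C5, the alkyne carbon with one hydrogen, and C6-C5 is the new bond between them. C9, the methylene end, meets C1, the alkyne carbon with the bromophenyl group, and C9-C1 is the new bond there. N3 stays between C6 and C9.

What becomes of the multiple bonds already present? C5-C1 drops to a double bond. The carbon-nitrogen triple bond of the ylide appears as a double bond in the product. The formal charges are gone, and the product is drawn neutral.

What does the product look like? It is drawn with a five-membered ring of four carbons and one nitrogen. In that ring, C1 bears the bromophenyl group and is double-bonded to C5. C5 and C6 each keep their one hydrogen and are joined by a single bond. C6 is double-bonded to N3, and N3 is joined to C9, which keeps both its hydrogens and is bonded to C1. The benzene ring and its bromine atom are drawn alike on both sides of the arrow.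

Energies are electronic, at B3LYP-D3(BJ)/def2-SVP in the gas phase, counted from the complex of the two partners; how far a bond has come means the share made of its change in Wiberg bond order between the path's two ends. The step has a barrier of 9.3 kcal/mol and a reaction energy of -89.9 kcal/mol. At the saddle point C6-C5 measures 2.32 Å (bond order 0.26) and C9-C1 measures 2.58 Å (bond order 0.17).

On the mean the two forming bonds have come 19% of their way at the saddle point; the 94 steps of its class computed alike show a median of 18%, eight of ten between 15% and 20%: this step lies at the upper edge of that span, within a point of its end. Cut in two at their median reaction energy, -88.7 kcal/mol, these steps part so: the more downhill half has its saddle points at a median of 17%, the other half at 19%: in this class the bonds have come less far at the saddle points of the more downhill steps; this step is of the more downhill half. From class to class: of the 159 classes computed alike, the third whose median reaction energies are the most downhill (-108.0 kcal/mol to -34.6 kcal/mol) has its classes' saddle points at a median of 26%, the middle third 39%, the third at the uphill end (-9.5 kcal/mol to +38.3 kcal/mol) 51%; this step's class, at -88.7 kcal/mol, is of the first third; for related steps textbooks know this direction, the more downhill the earlier the saddle point, as the Hammond postulate. Eight of ten or more of the steps of this step's class keep within 3 points of its median; allow for as much on a next step of the class; less far the more downhill that next step is.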